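`COC(=O)[C:8]1=[C:6](c2ccccc2)[O:3][C:5](=[O:4])[C:1]1=[O:7]>>COC(=O)[C:8]([C:6](c1ccccc1)=[O:3])=[C:1]=[O:7].[C-:5]#[O+:4]`

`c1ccc([C:6]2=[C:8](C3CCC3)[C:1](=[O:7])[C:5](=[O:4])[O:3]2)cc1>>[O+:4]#[C-:5].c1ccc([C:6](=[O:3])[C:8](C2CCC2)=[C:1]=[O:7])cc1`

The two reactions shown share their class: either one, taken from left to right as drawn, is a loss of carbon monoxide from a furan-2,3-dione to an alpha-oxoketene.

Only the group on C8 differs between the two structures: the methoxycarbonyl member carries a methoxycarbonyl group there, the cyclobutyl member a cyclobutyl group. On the left-hand side of each reaction stands a single molecule, a five-membered ring with one oxygen in it and two neighbouring carbonyl groups on it. On the right-hand side stand two molecules, carbon monoxide and an open-chain ketene. Read round the ring, the atoms are C1, C5, O3, C6 and C8. For both members, O3-C5 breaks and C5-C1 breaks. That cuts C5 out of the ring with its oxygen O4, and C5-O4 rises to a triple bond in the carbon monoxide. No pair of atoms that is unbonded on the left-hand side is bonded on the right-hand side. The remaining bonds of the old ring are redrawn in the open chain. O3-C6 rises to a double bond, which gives the ketone at C6. C8-C6 drops to a single bond. C1-C8 rises to a double bond, which gives the ketene unit running from C8 through C1 to O7. On both sides the changed group sits directly on C8, an atom whose bonds change: on the left-hand side C8 is double-bonded to C6 and single-bonded to C1, and on the right-hand side it is double-bonded to C1 and single-bonded to C6.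

At neither level is a structure relaxed again: reactants and products stand as optimised at B3LYP-D3(BJ)/def2-SVP; gas phase and electronic energy are common to the four reaction energies; lower means further towards the negative; at 1.0 kcal/mol or less apart, two reaction energies are too close to call; one definition serves both members: right-hand side less left-hand side, taken between the separate, relaxed molecules of the two sides.

At M06-2X/def2-TZVP the reaction energy of the methoxycarbonyl member is 12.5 kcal/mol and that of the cyclobutyl member 16.0 kcal/mol: the methoxycarbonyl member is lower in reaction energy by 3.5 kcal/mol.

For the reaction energy at ωB97M-V/def2-TZVP the calculation returns 12.1 kcal/mol for the methoxycarbonyl member and 15.9 kcal/mol for the cyclobutyl member; the methoxycarbonyl member's reaction energy is the lower of the two, by 3.8 kcal/mol.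

The difference, the cyclobutyl member's reaction energy less the methoxycarbonyl member's, is itself a reaction energy: that of a formal exchange, the cyclobutyl member's reaction run forwards and the methoxycarbonyl member's run backwards.

The shifts from M06-2X/def2-TZVP to ωB97M-V/def2-TZVP are -0.4 kcal/mol (the methoxycarbonyl member) and -0.1 kcal/mol (the cyclobutyl member); that takes the difference from +3.5 kcal/mol to +3.8 kcal/mol: a change of 0.3 kcal/mol.

For 345 pairs from 238 reactions of the class, signs aside, the median is 0.6 kcal/mol for a reaction energy's shift and 0.2 kcal/mol for a difference's change, and 0.7 kcal/mol bounds the change in eight pairs out of ten; 197 pairs can be ranked at M06-2X/def2-TZVP, and at ωB97M-V/def2-TZVP the ranking is unchanged in 184, reversed in none and lost, as too close, in 13; this pair is part of that count.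

On a further pair from this class, carry the difference at M06-2X/def2-TZVP over unchanged; eight times out of ten the difference at ωB97M-V/def2-TZVP lies within 0.7 kcal/mol of that; the lower member stays the lower in 184 of 197 pairs that can be ranked; for a single reaction energy the median shift is 0.6 kcal/mol, two times the difference's 0.2 kcal/mol or more; the counts compare one setting with the other and give no verdict on either level.

For this pair the rule is off by 0.3 kcal/mol, a miss within the 0.7 kcal/mol that covers eight pairs in ten; the methoxycarbonyl member stays the lower member, at M06-2X/def2-TZVP and at ωB97M-V/def2-TZVP.

How often such an estimate holds was counted on some computed cases of the class; for further cases it may hold less often.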